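Look at what sits on the reacting atoms in `COC(=O)[N:6]=[N+:7]=[N-:3].Fc1cc(F)cc([C:4]#[CH:8])c1>>COC(=O)[n:6]1[n:7][n:3][c:4](-c2cc(F)cc(F)c2)[cH:8]1`. Start with the left-hand molecule, a chain of three nitrogens: N6, N7 and N3. What does N6 carry? The methoxycarbonyl group, bonded straight to it. N7 in the middle bears the formal positive charge, and N3 at the other end bears the formal negative charge and no substituent. Now turn to the second molecule. You have a triple bond between C4 and C8; C4 bears the phenyl ring with its two fluorines, and C8 bears a hydrogen. Which bonds must form to reach the right-hand side? You need N6-C8 and N3-C4, two new bonds. Follow the groups across: in the product, C8 with its hydrogen stands next to N6 with its methoxycarbonyl group, and C4 with its aryl ring stands next to N3. The product has a new ring of five atoms. As drawn, from left to right, this step is a 1,3-dipolar cycloaddition of an azide to an alkyne.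

The saddle point and the minima on both sides were optimised at B3LYP-D3(BJ)/def2-SVP, and every other level you meet here is a single point on those structures. That leaves you with open questions. How high is the barrier? What does the dispersion term do to it? And what does the number read at another level? The setting, unless another is named: electronic energy, B3LYP-D3(BJ)/def2-SVP, the gas phase, with a barrier measured from the separated molecules. For the optimised structures, the calculation finds a barrier of 14.9 kcal/mol at B3LYP-D3(BJ)/def2-SVP in the gas phase, in electronic energy, above the separated molecules. Beside it stands a -69.3 kcal/mol reaction energy at B3LYP-D3(BJ)/def2-SVP in the gas phase, in electronic energy, between the separate, relaxed molecules of the two sides.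

What changes if you take the dispersion term out of the energy and keep the structures? On those structures the step has a barrier of 20.3 kcal/mol at B3LYP/def2-SVP//B3LYP-D3(BJ)/def2-SVP in the gas phase, in electronic energy, above the separated molecules. At B3LYP-D3(BJ)/def2-SVP, in electronic energy, the D3(BJ) dispersion term lowers the barrier, counted from the separated molecules, by 5.4 kcal/mol. The step as a whole comes with a -63.7 kcal/mol reaction energy at B3LYP/def2-SVP//B3LYP-D3(BJ)/def2-SVP in the gas phase, in electronic energy, between the separate, relaxed molecules of the two sides.

One level remains, again on the same structures. What does it give? The step now shows a barrier of 19.7 kcal/mol at M06-2X/6-31G(d)//B3LYP-D3(BJ)/def2-SVP in the gas phase, in electronic energy, above the separated molecules. From B3LYP-D3(BJ)/def2-SVP to M06-2X/6-31G(d)//B3LYP-D3(BJ)/def2-SVP the barrier, counted from the separated molecules, rises by 4.8 kcal/mol; both barriers are in electronic energy in the gas phase. For the step as a whole, the calculation arrives at a -73.7 kcal/mol reaction energy at M06-2X/6-31G(d)//B3LYP-D3(BJ)/def2-SVP in the gas phase, in electronic energy, between the separate, relaxed molecules of the two sides. Outside that comparison, ωB97M-V/def2-TZVP, which benchmarks usually find more accurate, gives this step a barrier of 21.6 kcal/mol and a reaction energy of -68.3 kcal/mol on the same geometries.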